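`[N-:4]=[N+:7]=[O:6].CC(C)(C)O[C:5](C)=[CH2:8]`

I start with what is drawn. C5 carries a methyl group and the oxygen of a tert-butoxy group. C8, its partner in the double bond, is a bare methylene end. The other molecule is a three-atom chain: N4, N7, O6. As drawn, N4 has the formal negative charge and N7 the formal positive one. Here is the step: `[N-:4]=[N+:7]=[O:6].CC(C)(C)O[C:5](C)=[CH2:8]>>CC(C)(C)O[C@:5]1(C)[N:4]=[N:7][O:6][CH2:8]1`. The step drawn here, read from left to right, is a 1,3-dipolar cycloaddition of nitrous oxide to an alkene.

I read off the changes. O6-C8 forms. N4-C5 forms. C8-C5 drops to a single bond. O6-N7 drops to a single bond. The product ring holds five atoms: C5, N4, N7, O6 and C8.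

Now for what one would expect from these structures. The forecaster reasoned that the linear chain would resist bending. The forecaster reasoned that the groups on C5 would push electron density toward C8. That push should lower the climb somewhat, but the tert-butoxy group should hinder the approach of the dipole. For the energy of the whole step, trading two pi bonds for two sigma bonds should release energy. The weak nitrogen-oxygen single bond and the azo linkage should give some of that back. The dipole should give up stabilization as well. The forecaster concluded that the step would still run downhill.

I need numbers now. What follows is electronic energy at ωB97M-V/def2-TZVP on geometries from B3LYP-D3(BJ)/def2-SVP in the gas phase, with each barrier counted from the separated molecules, wherever nothing else is named. How high is the saddle point? The calculation gives a barrier of 34.1 kcal/mol in electronic energy above the separated molecules at ωB97M-V/def2-TZVP//B3LYP-D3(BJ)/def2-SVP in the gas phase. The blind forecast of 27.0 kcal/mol for the barrier in electronic energy above the separated molecules at ωB97M-V/def2-TZVP//B3LYP-D3(BJ)/def2-SVP in the gas phase proved 7.1 kcal/mol too low.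

I keep the geometries and change the level. On the geometries optimised at B3LYP-D3(BJ)/def2-SVP, the saddle point's and those of the minima on both sides, the barrier in electronic energy above the separated molecules in the gas phase comes to 28.1 kcal/mol at B3LYP-D3(BJ)/def2-SVP, 31.6 kcal/mol at B3LYP-D3(BJ)/def2-TZVP, 29.3 kcal/mol at PBE0-D3(BJ)/def2-SVP, 31.9 kcal/mol at PBE0-D3(BJ)/def2-TZVP and 34.1 kcal/mol at ωB97M-V/def2-TZVP. I take the shifts one at a time. The same functional comes first: with B3LYP-D3(BJ)/def2-SVP as the reference, B3LYP-D3(BJ)/def2-TZVP//B3LYP-D3(BJ)/def2-SVP gives a barrier, counted from the separated molecules, that is 3.5 kcal/mol higher, in electronic energy in the gas phase. Now I switch the functional: with B3LYP-D3(BJ)/def2-SVP as the reference, PBE0-D3(BJ)/def2-SVP//B3LYP-D3(BJ)/def2-SVP gives a barrier, counted from the separated molecules, that is 1.2 kcal/mol higher, in electronic energy in the gas phase. Then I change its basis set: with B3LYP-D3(BJ)/def2-SVP as the reference, PBE0-D3(BJ)/def2-TZVP//B3LYP-D3(BJ)/def2-SVP gives a barrier, counted from the separated molecules, that is 3.8 kcal/mol higher, in electronic energy in the gas phase.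

I add the continuum media last. One medium, one model: going from the gas phase to a conductor-like polarizable continuum model of acetonitrile at B3LYP-D3(BJ)/def2-SVP, in electronic energy, moves the barrier, counted from the separated molecules, by 0.4 kcal/mol: the two values count as about the same. Its second model: going from the gas phase to the SMD (solvation model based on density) continuum model of acetonitrile at B3LYP-D3(BJ)/def2-SVP, in electronic energy, lowers the barrier, counted from the separated molecules, by 2.3 kcal/mol. The other medium: going from the gas phase to a conductor-like polarizable continuum model of toluene at B3LYP-D3(BJ)/def2-SVP, in electronic energy, moves the barrier, counted from the separated molecules, by 0.1 kcal/mol: the two values count as about the same. Its second model: going from the gas phase to the SMD (solvation model based on density) continuum model of toluene at B3LYP-D3(BJ)/def2-SVP, in electronic energy, lowers the barrier, counted from the separated molecules, by 1.3 kcal/mol.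

Now I go to where the step leads. I note a reaction energy that comes to 1.0 kcal/mol in electronic energy between the minima at the two ends of the path at B3LYP-D3(BJ)/def2-SVP in the gas phase. I write down a reaction energy that comes to -4.8 kcal/mol in electronic energy between the minima at the two ends of the path at ωB97M-V/def2-TZVP//B3LYP-D3(BJ)/def2-SVP in the gas phase. I finish with a reaction energy that comes to -9.1 kcal/mol in electronic energy between the separate, relaxed molecules of the two sides at ωB97M-V/def2-TZVP//B3LYP-D3(BJ)/def2-SVP in the gas phase. The blind forecast of -17.0 kcal/mol for the reaction energy in electronic energy between the separate, relaxed molecules of the two sides at ωB97M-V/def2-TZVP//B3LYP-D3(BJ)/def2-SVP in the gas phase proved 7.9 kcal/mol too low.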